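What has to happen to the bonds in this reaction: `Clc1ccccc1[CH2:10]/[CH:9]=[CH:3]\[CH:11]=[CH:6]/[CH:1]=[CH2:8]>>Clc1ccccc1/[CH:10]=[CH:9]/[CH:3]=[CH:11]\[CH:6]=[CH:1]/[CH3:8]`?

The bond to make is H10-C8, and the bond to break is H10-C10.

As drawn, from left to right, this step is a [1,7]-sigmatropic hydrogen shift.

Now let us read the molecules from the drawing, one end at a time. The reactant is an open chain of seven carbons, in the order C10, C9, C3, C11, C6, C1, C8. C10 is a methylene carbon: it bears H10, a second hydrogen, the chain atom C9 and a benzene ring. That ring carries a chlorine atom on the carbon beside the one joined to C10. At the other end of the chain, C8 is a terminal methylene carbon, with two hydrogens and a double bond to C1. Three double bonds are drawn along the chain: C9-C3, C11-C6 and C1-C8. They are linked by the single bonds C3-C11 and C6-C1. The two inner ones, C9-C3 and C11-C6, are both drawn cis. C9, C3, C11, C6 and C1 each bear one hydrogen and no other substituent.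

Every bond of the chain changes its order in the same step. C10-C9 rises to a double bond, C9-C3 drops to a single bond, C3-C11 rises to a double bond, C11-C6 drops to a single bond, C6-C1 rises to a double bond, and C1-C8 drops to a single bond.

What is new in the product is a methyl group at C8, which bears the former H10 and two other hydrogens, and a trans double bond C10-C9, with C10 bearing one hydrogen and the chlorinated benzene ring. The new double bonds C3-C11 and C6-C1 are drawn cis.

Both barriers count from the reactant at its lowest located minimum, at B3LYP-D3(BJ)/def2-SVP, with geometries and harmonic frequencies of that level, as an ideal gas at 298.15 K and 1 atm; in this class one molecule passes through the saddle point. Added here are the changes in zero-point energy and thermal enthalpy and the entropy term, which is minus the temperature times the change in entropy. The barrier goes from 18.8 kcal/mol in electronic energy to 17.3 kcal/mol in free energy: by -1.5 kcal/mol. In the 333 reactions counted for this class the median correction is -0.6 kcal/mol, four in five from -1.4 kcal/mol to 0.0 kcal/mol; here it lies under that range. For a further reaction of the class: its electronic barrier less 0.6 kcal/mol, margin 0.8 kcal/mol: enough in at least four of five counted reactions. What the median correction gives here, 18.2 kcal/mol, misses the computed 17.3 kcal/mol by 0.9 kcal/mol: outside the margin. With the geometries unchanged, a better level, ωB97M-V/def2-TZVP, gives this step an electronic barrier of 26.0 kcal/mol.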